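Start with what's on the atoms: in `[CH3:5][CH2:4][S@:7](C)=[N:3]S(=O)(=O)c1ccccc1Cl`, sulfur S7 carries a methyl group, an ethyl group and a doubly bound nitrogen, N3, and N3 carries an arylsulfonyl group. The reaction as drawn: `C[S@@:7]([CH2:4][CH3:5])=[N:3]S(=O)(=O)c1ccccc1Cl>>[CH2:5]=[CH2:4].C[S:7][NH:3]S(=O)(=O)c1ccccc1Cl`. The step drawn here, read from left to right, is a syn elimination of a sulfilimine over five centres, the nitrogen taking the beta hydrogen, giving an alkene and a sulfenamide.

Notes on the labels, for later. In the ethyl group, C4 is the methylene bound to S7, and C5 is the terminal methyl carbon, holding H5 and two other hydrogens. N3 has no hydrogen in the reactant; its neighbours are S7 and the sulfonyl sulfur, which has two oxygens drawn double-bonded to it. The aryl group on that sulfonyl sulfur is a benzene ring with chlorine on the carbon next to the point of attachment. S7 has a stereo mark in the drawing, and no formal charge appears anywhere. The chain N3, S7, C4, C5 links the atom that takes H5 to the carbon that gives it up.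

Now the bond changes. H5-C5 breaks and H5-N3 forms, moving H5 from carbon to nitrogen. C4-S7 breaks, which detaches the two-carbon unit from sulfur. C5-C4 rises to a double bond. The bond from sulfur to nitrogen is drawn double on the left and single on the right.

What's new on the right: ethylene, `[CH2:5]=[CH2:4]`, with C4 and C5 as its two methylene ends, and the sulfenamide `C[S:7][NH:3]S(=O)(=O)c1ccccc1Cl`, where S7 now has two neighbours and N3 now bears the former H5.

The two barriers are taken from the reactant at its lowest located minimum; one level serves throughout, B3LYP-D3(BJ)/def2-SVP, for geometries and harmonic frequencies too; free energies are for an ideal gas at 1 atm, 298.15 K; in this class one molecule passes through the saddle point. A Gibbs free energy of activation adds to the electronic barrier the changes in zero-point energy, thermal enthalpy and, times minus the temperature, entropy. This step's barrier is 25.0 kcal/mol in electronic energy and 20.3 kcal/mol in free energy: a correction of -4.7 kcal/mol. The entropy term alone comes to -0.7 kcal/mol: a single molecule keeps its translation and nearly all its rotation on the way to the saddle point. Counted over 95 of the class's steps, the correction has a median of -3.6 kcal/mol; the middle four fifths reach from -4.2 kcal/mol to -3.1 kcal/mol; the step told here lies under that range. With only the electronic barrier of a further step in hand: take off 3.6 kcal/mol, keep 0.6 kcal/mol as margin; at least four of five counted steps lay inside. 25.0 kcal/mol less 3.6 kcal/mol leaves 21.4 kcal/mol; computed: 20.3 kcal/mol; the gap, 1.1 kcal/mol, lies outside the margin. This step's electronic barrier is better taken from ωB97M-V/def2-TZVP, which on the same geometries gives 35.6 kcal/mol.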